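The bonds to make and to break carry the labels of the reaction as drawn, `[H]/N=[C:3](/C)[CH2:9]/[N:1]=[CH:2]/O>>[H]/N=[C:3](/C)[N:1]1[CH:2](O)[CH2:9]1`: C9-C2 and C3-N1 form, C9-C3 breaks, and C2-N1 drops to a single bond. What changes in this step is this: a carbon-carbon bond forms, a carbon-nitrogen bond forms, a carbon-carbon bond breaks and a carbon-nitrogen double bond becomes a single bond; the class of this step holds steps that start from one molecule, taken from a public data set and computed anew, that share one pattern of such changes with it. The class takes in which changing bonds share an atom and leaves out all else in a structure; in size the members go up to 10 non-hydrogen atoms. The reactant is an open chain with two carbon-nitrogen double bonds. At one of them, C3 bears a methyl group and is doubly bonded to a nitrogen that carries one hydrogen; its remaining bond runs to the methylene carbon C9. C9 is joined to N1, which carries no hydrogen and is doubly bonded to C2. C2 bears a hydroxyl group and one hydrogen. Each new bond spans one atom of the chain: C9 and C2 are both neighbours of N1, while C3 and N1 are both neighbours of C9. The product holds a ring of three atoms, N1, C2 and C9, an aziridine. In it C2 bears the hydroxyl group and one hydrogen, C9 is a methylene carbon, and the ring nitrogen N1 bears C3, and with the imine nitrogen on C3 that makes an amidine unit. Electronic energies in the gas phase, barriers from the minimum at the reactant end of the path; both levels on geometries from B3LYP-D3(BJ)/def2-SVP. This step's barrier is 90.7 kcal/mol at M06-2X/def2-TZVP and 92.8 kcal/mol at ωB97M-V/def2-TZVP: it moves by +2.1 kcal/mol. Eight of ten of the 101 steps of its class computed alike show a move between -1.2 kcal/mol and +2.2 kcal/mol, with a median of +0.7 kcal/mol: this step lies inside that span. The class moves by +0.7 kcal/mol in the median, by less than its allowance; on a single step the median may help or not; for a next step computed alike expect the barrier at ωB97M-V/def2-TZVP within 1.9 kcal/mol of its barrier at M06-2X/def2-TZVP plus the class's median: the sum lay that near in eight of ten or more of the steps counted. If nothing is added, this step's barrier at M06-2X/def2-TZVP is 2.1 kcal/mol off the one at ωB97M-V/def2-TZVP; the sum with the median, 91.4 kcal/mol, is 1.4 kcal/mol off, within the allowance. This step belongs to the 101 steps counted.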